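Start with what sits on the reacting atoms in `CC[N+:3](=[CH2:9])[O-:1].CO[CH:8]=[CH2:5]>>CC[N:3]1[CH2:9][C@H:8](OC)[CH2:5][O:1]1`. N3 carries an ethyl group and O1 carries the negative charge, while C9 is a bare methylene end with two hydrogens. On the other partner, C8 bears a methoxy group and C5 bears only hydrogens. C9-C8 and O1-C5 form, so a five-membered ring closes through N3. C9-N3 drops to a single bond, and so does C8-C5. In the product the methoxy group stays on C8, which stands in the ring between C9 and C5.

As drawn, from left to right, this step is a 1,3-dipolar cycloaddition of a nitrone to an alkene.

One would expect a nitrone this small to be fairly reactive. The forecaster reasoned that the methoxy group would push electron density onto C5. It reasoned that C5 should pair with C9 and C8 with O1. As drawn, the atoms pair the other way round. The forecaster judged this pairing to be electronically mismatched. It expected a barrier above that of a well-matched pairing. The forecaster reasoned that trading two pi bonds for two sigma bonds should release energy, and it thought the loss of the nitrone's charge separation would add to that.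

Time to turn to the calculation. Energies are given in electronic energy at ωB97M-V/def2-TZVP//B3LYP-D3(BJ)/def2-SVP in the gas phase and a barrier is counted from the separated molecules, unless something else is named. The calculation finds a barrier of 20.0 kcal/mol in electronic energy above the separated molecules at ωB97M-V/def2-TZVP//B3LYP-D3(BJ)/def2-SVP in the gas phase. The blind forecast of 17.0 kcal/mol for the barrier in electronic energy above the separated molecules at ωB97M-V/def2-TZVP//B3LYP-D3(BJ)/def2-SVP in the gas phase turned out 3.0 kcal/mol too low.

The starting point of that count is a choice. The same saddle point has a barrier of 23.4 kcal/mol in electronic energy above the complex of the two partners at ωB97M-V/def2-TZVP//B3LYP-D3(BJ)/def2-SVP in the gas phase. Counted from the complex of the two partners the barrier in electronic energy at B3LYP-D3(BJ)/def2-SVP in the gas phase is 5.3 kcal/mol higher than counted from the separated molecules. Keep basis-set superposition in mind: with a double-zeta basis, partners that sit close use each other's basis functions, so the complex and the saddle point both come out a few kcal/mol too low relative to the separated molecules.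

Now the method, with the structures left as they stand. On the geometries optimised at B3LYP-D3(BJ)/def2-SVP, the saddle point's and those of the minima on both sides, the barrier in electronic energy above the separated molecules in the gas phase comes to 14.9 kcal/mol at B3LYP-D3(BJ)/def2-SVP, 18.9 kcal/mol at M06-2X/6-311+G(d,p), 17.7 kcal/mol at PBE0-D3(BJ)/def2-TZVP and 20.0 kcal/mol at ωB97M-V/def2-TZVP. Set against B3LYP-D3(BJ)/def2-SVP, M06-2X/6-311+G(d,p)//B3LYP-D3(BJ)/def2-SVP raises the barrier, counted from the separated molecules, by 4.0 kcal/mol; both barriers are in electronic energy in the gas phase. Set against B3LYP-D3(BJ)/def2-SVP, PBE0-D3(BJ)/def2-TZVP//B3LYP-D3(BJ)/def2-SVP raises the barrier, counted from the separated molecules, by 2.8 kcal/mol; both barriers are in electronic energy in the gas phase.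

Two solvents come last, each in two continuum models. The barrier, counted from the separated molecules, rises by 3.1 kcal/mol on the way from the gas phase into a conductor-like polarizable continuum model of acetonitrile, at B3LYP-D3(BJ)/def2-SVP, in electronic energy. The barrier, counted from the separated molecules, rises by 2.3 kcal/mol on the way from the gas phase into the SMD (solvation model based on density) continuum model of acetonitrile, at B3LYP-D3(BJ)/def2-SVP, in electronic energy. The second solvent follows. The barrier, counted from the separated molecules, rises by 1.7 kcal/mol on the way from the gas phase into a conductor-like polarizable continuum model of toluene, at B3LYP-D3(BJ)/def2-SVP, in electronic energy. The barrier, counted from the separated molecules, rises by 1.2 kcal/mol on the way from the gas phase into the SMD (solvation model based on density) continuum model of toluene, at B3LYP-D3(BJ)/def2-SVP, in electronic energy.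

That leaves where the step leads. The step shows a reaction energy that comes to -26.2 kcal/mol in electronic energy between the minima at the two ends of the path at ωB97M-V/def2-TZVP//B3LYP-D3(BJ)/def2-SVP in the gas phase. The step has a reaction energy that comes to -20.5 kcal/mol in electronic energy between the minima at the two ends of the path at B3LYP-D3(BJ)/def2-SVP in the gas phase. The step gives a reaction energy that comes to -29.5 kcal/mol in electronic energy between the separate, relaxed molecules of the two sides at ωB97M-V/def2-TZVP//B3LYP-D3(BJ)/def2-SVP in the gas phase. The blind forecast of -36.0 kcal/mol for the reaction energy in electronic energy between the separate, relaxed molecules of the two sides at ωB97M-V/def2-TZVP//B3LYP-D3(BJ)/def2-SVP in the gas phase turned out 6.5 kcal/mol too low.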